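In `COC/[N:7]=[C:6](\C)[O:2][C:8](C)=O>>COC[N:7]([C:6](C)=[O:2])[C:8](C)=O`, which bonds have to be made and which have to be broken?

N7-C8 has to be made and O2-C8 has to be broken. The step drawn here, read from left to right, is a Mumm rearrangement. In the reactant, C6 carries a methyl group, a double bond to N7 and a single bond to O2. O2 joins C6 to C8, the carbonyl carbon of an acetyl group. N7 bears a methoxymethyl group through its methylene carbon, and in the reactant N7 has no bond to C8. The atoms O2, C6 and N7 form a chain, with C8 on the O2 end. C8 passes from O2 to N7, the other end of that chain. In the same step, C6-O2 rises to a double bond and C6-N7 drops to a single bond. The product has N7 bonded to three carbons: the methylene carbon of the methoxymethyl group, C6 and C8. C6 and C8 are both carbonyl carbons, each with a methyl group, and the product is an imide with two acetyl groups on one nitrogen.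

Every barrier is taken from the reactant at its lowest located minimum; nothing was optimised in a solvent model: the gas-phase geometries are kept, and the energy in such a model is computed on them as they are; the barriers told here are electronic energies, all at B3LYP-D3(BJ)/def2-SVP. This step has a barrier of 16.1 kcal/mol in a conductor-like polarizable continuum model of acetonitrile and one of 15.6 kcal/mol in the SMD (solvation model based on density) continuum model of acetonitrile, and the shift is -0.5 kcal/mol. Across the 155 steps counted in this class, a median shift of -0.5 kcal/mol is found, and a span of -0.8 kcal/mol to -0.3 kcal/mol for eight of ten; this step, itself counted, lies within that span. With a further step of the class in view, take 0.5 kcal/mol off the value in the conductor-like model of acetonitrile, and the result estimates that step's barrier in the SMD model of acetonitrile, in most cases within 0.3 kcal/mol (so far does the span reach from its median); no error of a continuum model is in that margin, only the spread of the shift; the margin of this class is larger than half of its median shift (0.3 kcal/mol against 0.5 kcal/mol): in eight of ten counted steps the barrier shifts the same way, by -0.8 kcal/mol at one end and -0.3 kcal/mol at the other. For the step at hand, 16.1 kcal/mol less 0.5 kcal/mol gives 15.6 kcal/mol, the very value computed in the SMD model of acetonitrile, to the tenth; had nothing been taken off, 0.5 kcal/mol would lie between the two.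

How often such an estimate holds was counted on some computed cases of the class; for further cases it may hold less often.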